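`Cl[C:2](=[CH2:3])[CH:5]=[O:7].CO[C:8](OC)=[CH2:6]`

Two bonds have to be made: C3-C6 forms and O7-C8 forms. No bond of either molecule is broken outright. The partners are `Cl[C:2](=[CH2:3])[CH:5]=[O:7]` and `CO[C:8](OC)=[CH2:6]`, and the product is `CO[C:8]1(OC)[O:7][CH:5]=[C:2](Cl)[CH2:3][CH2:6]1`.

What happens to the bonds in between? In the drawn structures C3-C2 drops to a single bond, C5-O7 drops to a single bond and C6-C8 drops to a single bond, while C2-C5 rises to a double bond. The product as drawn holds a six-membered ring with one oxygen atom in it. C8 keeps its two methoxy groups and C2 keeps its chlorine.

Where do the geometries come from? The saddle point and the minima on both sides of it were optimised at B3LYP-D3(BJ)/def2-SVP in the gas phase. The other two levels are single points on those structures.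

How high is the climb, and how does that number depend on the level named beside it? An energy now needs its convention: what follows is electronic energy at B3LYP-D3(BJ)/def2-SVP in the gas phase wherever nothing else is named, with each barrier counted from the separated molecules.

What does leaving the geometry's own level do to the barrier? The nearest level by name comes next, and the calculation finds that in electronic energy in the gas phase, the change from B3LYP-D3(BJ)/def2-SVP to B3LYP/def2-SVP//B3LYP-D3(BJ)/def2-SVP raises the barrier, counted from the separated molecules, by 8.0 kcal/mol.

And the remaining level, with another name and another basis set? Here, in electronic energy in the gas phase, the change from B3LYP-D3(BJ)/def2-SVP to ωB97M-V/def2-TZVP//B3LYP-D3(BJ)/def2-SVP raises the barrier, counted from the separated molecules, by 8.2 kcal/mol.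

What are the barriers themselves? For this one saddle point, the barrier in electronic energy above the separated molecules in the gas phase, always with the saddle point and the minima on both sides as optimised at B3LYP-D3(BJ)/def2-SVP, comes to 1.8 kcal/mol at B3LYP-D3(BJ)/def2-SVP, 9.9 kcal/mol at B3LYP/def2-SVP and 10.1 kcal/mol at ωB97M-V/def2-TZVP.

What of the energy of the whole reaction at the same three levels? The geometry's own level yields a -39.2 kcal/mol reaction energy in electronic energy between the separate, relaxed molecules of the two sides at B3LYP-D3(BJ)/def2-SVP in the gas phase. The second level has a -32.3 kcal/mol reaction energy in electronic energy between the separate, relaxed molecules of the two sides at B3LYP/def2-SVP//B3LYP-D3(BJ)/def2-SVP in the gas phase. The third level comes out with a -39.5 kcal/mol reaction energy in electronic energy between the separate, relaxed molecules of the two sides at ωB97M-V/def2-TZVP//B3LYP-D3(BJ)/def2-SVP in the gas phase.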